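What could the forecaster see? The two drawn molecules, the product, the bonds that change, and the method to be used. What could it see nothing of? Any computed energy, any length, any bond order. I start from the same place.

I name the players. In this step partner A is `C[C:1](C)=[N+:3]=[N-:9]`, which bears C1, N3 and N9, and partner B is `[CH2:4]=[C:5](C)CO`, which bears C4 and C5. The whole change is `C[C:1](C)=[N+:3]=[N-:9].C[C:5](CO)=[CH2:4]>>C[C:1]1(C)[N:3]=[N:9][CH2:4][C@:5]1(C)CO`. I read the product: a ring of five atoms with a nitrogen-nitrogen double bond in it. Two bonds form. C1-C5 is a new bond between two carbons. N9-C4 is a new bond from the outer nitrogen to the methylene end. C1 carries two methyl groups. C5 carries a methyl group and a hydroxymethyl group. C4 carries only hydrogens. That is all the drawing tells me.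

Now the forecast. The forecaster reasoned that the two new bonds would close the ring in one kinetic step. It reasoned that C1-C5 would have to join two carbons that bear no hydrogen, and that this should cost energy. The forecaster thought the dipole carbon would electronically go better with the unsubstituted end of the alkene, and that the orientation taken here should therefore be a second handicap. The forecaster concluded that both points should push the barrier above that of a plain diazoalkane with a simple alkene. For the geometry it expected N9-C4 to be the shorter contact, because the methylene end should be open to approach. It expected C1-C5 to remain the longer one. As to position, the forecaster judged that both contacts would still be stretched beyond their final lengths while the pi systems would already be perturbed. It expected a moderately exothermic ring closure as well, and it guessed a central transition state.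

I turn to the calculation. I begin with geometry. The reacting atoms form a ring of five atoms at the saddle point. The optimised saddle point has a C1-C5 distance of 2.34 Å at the transition state. On this carbon-carbon contact, the forecast of 2.45 Å for C1-C5 came out 0.11 Å too long, which counts as a hit. I move to the other contact. There the structure shows an N9-C4 distance of 2.17 Å. The forecast of 2.20 Å for N9-C4 came out 0.03 Å too long, which counts as a hit. For scale I note the end of the path, with a C1-C5 distance of 1.57 Å at the product end of the path and an N9-C4 distance of 1.48 Å.

Is this a proper saddle point? The vibrational analysis yields a single imaginary frequency of 442i cm-1. Within that motion, of the stretching of the two forming bonds in the imaginary mode, C1-C5 makes up 55%.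

Now energies. I fix the convention once: the level is ωB97M-V/def2-TZVP//B3LYP-D3(BJ)/def2-SVP in the gas phase and the energies are given in electronic energy, unless something else is named; a barrier is counted from the complex of the two partners. What does each molecule pay to reach the saddle point geometry? In the decomposition, the 19.8 kcal/mol of electronic energy to distort partner A, the 13.2 kcal/mol of electronic energy to distort partner B and the electronic interaction energy of -20.5 kcal/mol between them add up to the barrier of 12.5 kcal/mol in electronic energy above the separated molecules at B3LYP-D3(BJ)/def2-SVP in the gas phase. Then the ring closure as a whole. It comes with a -34.2 kcal/mol reaction energy in electronic energy between the minima at the two ends of the path at ωB97M-V/def2-TZVP//B3LYP-D3(BJ)/def2-SVP in the gas phase. Now the climb itself. The calculation finds a barrier of 21.9 kcal/mol in electronic energy above the complex of the two partners at ωB97M-V/def2-TZVP//B3LYP-D3(BJ)/def2-SVP in the gas phase. For this height, the blind forecast of 22.0 kcal/mol for the barrier in electronic energy above the complex of the two partners at ωB97M-V/def2-TZVP//B3LYP-D3(BJ)/def2-SVP in the gas phase came out 0.1 kcal/mol too high, which counts as a hit.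

One question remains. How far along the path does the saddle point stand? I need a measure of bonding, and by bond order is meant the Wiberg bond order in the IAO basis, by charge the IAO charge, at B3LYP-D3(BJ)/def2-SVP. With that measure, the bond order of C1-C5 at the transition state, 0.33, and that of N9-C4, 0.35, are about the same. Counted against the product, on average the two forming bonds stand at 35% of their change in bond order at the transition state. The old pi bond of partner B keeps a C5-C4 bond order of 1.53. Regarding where the saddle point lies, the blind forecast that the transition state would be central does not hold: this is an early transition state.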